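Notes to self. Groups at the reacting atoms, as drawn in `C/[N+:2]([CH2-:9])=[CH:4]\C#N.[CH:8]#[CH:1]>>C[N:2]1[CH2:9][CH:1]=[CH:8][C@H:4]1C#N`: C4 carries a hydrogen and the cyano group, C9 is a methylene end with the formal negative charge, and N2, between them, carries a methyl group and the formal positive charge. As drawn, from left to right, this step is a 1,3-dipolar cycloaddition of an azomethine ylide to an alkyne. On the left stand two molecules: the ylide, neutral overall, and ethyne, whose C1 and C8 each carry one hydrogen. On the right stands one molecule, a neutral five-membered ring with one nitrogen and one carbon-carbon double bond. Two bonds form: C4-C8 and C9-C1. C8-C1, a triple bond in ethyne, is a double bond in the product. N2 has a double bond to C4 in the ylide; in the product it has three single bonds and no formal charge. C4 is drawn as a stereocentre in the product. One set of geometries, optimised at B3LYP-D3(BJ)/def2-SVP, serves both levels; by reaction energy is meant the difference between the separate, relaxed molecules of the two sides; electronic energies in the gas phase are used throughout. This step's reaction energy is -74.3 kcal/mol at B3LYP-D3(BJ)/def2-SVP and -67.9 kcal/mol at B3LYP-D3(BJ)/def2-TZVP; that is a shift of +6.4 kcal/mol. In this class, with 482 steps counted, shifts run from +5.8 kcal/mol to +8.2 kcal/mol in eight cases of ten, with a median of +7.2 kcal/mol; this step, one of those counted, lies inside that span. For a further step in this class, its reaction energy at B3LYP-D3(BJ)/def2-SVP plus 7.2 kcal/mol stands for the one at B3LYP-D3(BJ)/def2-TZVP, usually to within 1.4 kcal/mol (how far that span reaches from its median); what the margin covers is the shift's spread among the counted steps, not the error of either level. Worked on this step, -74.3 kcal/mol plus 7.2 kcal/mol makes -67.1 kcal/mol, where B3LYP-D3(BJ)/def2-TZVP gives -67.9 kcal/mol, 0.8 kcal/mol away, inside the margin.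

How often such an estimate holds was counted on some computed cases of the class; for further cases it may hold less often.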